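Let us read the groups off the reacting atoms in `Br[c:7]1o[cH:8][cH:1][cH:5]1.CS(=O)(=O)[C:3]#[C:6]c1ccccc1>>CS(=O)(=O)[C:3]1=[C:6](c2ccccc2)[C@H:8]2O[C@:7]1(Br)[CH:5]=[CH:1]2`. In the five-membered ring, C7 carries the bromine and sits next to the ring oxygen. C8 stands on the other side of that oxygen and carries a hydrogen, and C5 and C1 fill out the ring between them. In the second molecule, C3 carries the methylsulfonyl group and C6 carries the phenyl group, with a triple bond between the two.

Now we compare the two sides. C7-C3 forms and C8-C6 forms. C5-C1 rises to a double bond, while C7-C5 and C1-C8 each drop to a single bond. The alkyne's triple bond ends as a double bond in the new ring. The product has a six-membered carbon ring with the oxygen as a bridge across it, and the bromine stays on C7.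

As drawn, from left to right, this step is a Diels-Alder reaction with an alkyne as the dienophile. A second start with the sulfonyl group turned by a quarter turn about its bond to the alkyne carbon led to another saddle point, about as high in electronic energy (b3lyp-d3bj with def2-svp), so the saddle point given here is one of the two found, and its barrier is not shown to be the lowest.

Before any number, what should the structures alone tell us? The forecaster reasoned that the oxygen ring should be a reluctant partner since it must give up its own ring stabilisation. It thought the sulfonyl group should make the alkyne a strong partner and that attraction between the phenyl group and the ring should help. The bromine was thought to add a cost as the two carbons close. The forecaster reasoned that the bonds made should outweigh those lost, but that the bridged product should give back part of the gain.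

Now we need a figure for the climb. Unless something else is named, an energy here is an electronic energy at ωB97M-V/def2-TZVP on geometries from B3LYP-D3(BJ)/def2-SVP in the gas phase and a barrier is counted from the separated molecules. For our saddle point the calculation arrives at an 18.5 kcal/mol barrier at ωB97M-V/def2-TZVP//B3LYP-D3(BJ)/def2-SVP in the gas phase, in electronic energy, above the separated molecules. The blind forecast of 22.0 kcal/mol for the barrier in electronic energy above the separated molecules at ωB97M-V/def2-TZVP//B3LYP-D3(BJ)/def2-SVP in the gas phase turned out 3.5 kcal/mol too high.

Where do we put the zero? We can also start at the minimum where the two partners already sit together, and then the saddle point stands at a 25.4 kcal/mol barrier at ωB97M-V/def2-TZVP//B3LYP-D3(BJ)/def2-SVP in the gas phase, in electronic energy, above the complex of the two partners. Next we ask how far apart the two zeros lie on the level of the geometries. Counted from the complex of the two partners the barrier in electronic energy at B3LYP-D3(BJ)/def2-SVP in the gas phase is 11.1 kcal/mol higher than counted from the separated molecules. The depth of the complex is no sharp number here: in a double-zeta basis close partners borrow each other's basis functions, and that lowers both the complex and the transition state by a few kcal/mol against the separated molecules.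

Now we keep every geometry as it stands and change only the method. The barrier in electronic energy above the separated molecules in the gas phase, always with the saddle point and the minima on both sides as optimised at B3LYP-D3(BJ)/def2-SVP, comes to 12.4 kcal/mol at B3LYP-D3(BJ)/def2-SVP, 25.9 kcal/mol at B3LYP/6-31G(d), 17.5 kcal/mol at B3LYP-D3(BJ)/def2-TZVP, 17.5 kcal/mol at ωB97X-D/def2-SVP and 18.5 kcal/mol at ωB97M-V/def2-TZVP. We can take the shifts one at a time. Set against B3LYP-D3(BJ)/def2-SVP, B3LYP/6-31G(d)//B3LYP-D3(BJ)/def2-SVP raises the barrier, counted from the separated molecules, by 13.5 kcal/mol; both barriers are in electronic energy in the gas phase. Next, set against B3LYP-D3(BJ)/def2-SVP, B3LYP-D3(BJ)/def2-TZVP//B3LYP-D3(BJ)/def2-SVP raises the barrier, counted from the separated molecules, by 5.1 kcal/mol; both barriers are in electronic energy in the gas phase. And set against B3LYP-D3(BJ)/def2-SVP, ωB97X-D/def2-SVP//B3LYP-D3(BJ)/def2-SVP raises the barrier, counted from the separated molecules, by 5.1 kcal/mol; both barriers are in electronic energy in the gas phase.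

One last change goes on our board. At B3LYP-D3(BJ)/def2-SVP, in electronic energy, a conductor-like polarizable continuum model of acetonitrile in place of the gas phase moves the barrier, counted from the separated molecules, by 0.1 kcal/mol: the two values count as about the same. Then, at B3LYP-D3(BJ)/def2-SVP, in electronic energy, the SMD (solvation model based on density) continuum model of acetonitrile in place of the gas phase moves the barrier, counted from the separated molecules, by 0.0 kcal/mol: the two values count as about the same. Turning to toluene, at B3LYP-D3(BJ)/def2-SVP, in electronic energy, a conductor-like polarizable continuum model of toluene in place of the gas phase moves the barrier, counted from the separated molecules, by 0.1 kcal/mol: the two values count as about the same. And at B3LYP-D3(BJ)/def2-SVP, in electronic energy, the SMD (solvation model based on density) continuum model of toluene in place of the gas phase moves the barrier, counted from the separated molecules, by 0.9 kcal/mol: the two values count as about the same.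

Where does the step lead? The step ends with a -21.9 kcal/mol reaction energy at ωB97M-V/def2-TZVP//B3LYP-D3(BJ)/def2-SVP in the gas phase, in electronic energy, between the separate, relaxed molecules of the two sides. The blind forecast of -23.0 kcal/mol for the reaction energy in electronic energy between the separate, relaxed molecules of the two sides at ωB97M-V/def2-TZVP//B3LYP-D3(BJ)/def2-SVP in the gas phase turned out 1.1 kcal/mol too low, which counts as a hit. The path comes to a -13.1 kcal/mol reaction energy at ωB97M-V/def2-TZVP//B3LYP-D3(BJ)/def2-SVP in the gas phase, in electronic energy, between the minima at the two ends of the path. We also write down a -9.8 kcal/mol reaction energy at B3LYP-D3(BJ)/def2-SVP in the gas phase, in electronic energy, between the minima at the two ends of the path.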